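Frontier orbitals are where I start with this step: `N#C[C:7]#[N+:3][O-:4].CC[CH:2]=[S:5]>>CC[C@H:2]1[O:4][N:3]=[C:7](C#N)[S:5]1`. Partner A is `N#C[C:7]#[N+:3][O-:4]`, which bears N3, O4 and C7, and partner B is `CC[CH:2]=[S:5]`, which bears C2 and S5. For partner A the calculation places the HOMO of partner A at -8.4 eV at B3LYP-D3(BJ)/def2-SVP and the LUMO of partner A at -2.3 eV at B3LYP-D3(BJ)/def2-SVP. Partner B has the HOMO of partner B at -6.0 eV at B3LYP-D3(BJ)/def2-SVP and the LUMO of partner B at -2.1 eV at B3LYP-D3(BJ)/def2-SVP. Which filled orbital sits closer to the empty orbital of the other molecule? The gap from the HOMO of partner A to the LUMO of partner B at B3LYP-D3(BJ)/def2-SVP, 6.3 eV, is larger than the gap from the HOMO of partner B to the LUMO of partner A at B3LYP-D3(BJ)/def2-SVP, 3.7 eV.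

As drawn, from left to right, this step is a 1,3-dipolar cycloaddition of a nitrile oxide to a thiocarbonyl group.

Now the drawing itself. In partner A, C7 carries the cyano group and is triple-bonded to N3, and N3 carries O4; N3 bears a formal plus charge and O4 a formal minus charge. In partner B, C2 carries an ethyl group and a hydrogen and is double-bonded to S5. Two bonds form: C7 joins S5 and O4 joins C2, so a five-membered ring closes, made of C2, O4, N3, C7 and S5. No atom leaves. C7-N3 is drawn triple in partner A and double in the product, and S5-C2 is drawn double in partner B and single in the product. Do the new bonds arise along one uninterrupted path, or does an intermediate lie between the two ends?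

The path runs in one stage. The saddle point has a single imaginary frequency of 291i cm-1, and the reacting atoms form a ring of five atoms there. The optimised structure shows C7-S5 at 2.45 Å and O4-C2 at 2.42 Å at the transition state. In the product we find C7-S5 measuring 1.78 Å at the product end of the path and O4-C2 measuring 1.44 Å.

A note on the yardstick: the charges are IAO charges and the bond orders are of Wiberg's kind, in the IAO basis, at B3LYP-D3(BJ)/def2-SVP. How far has each new bond come? The bond order of O4-C2 at the transition state, 0.18, is smaller than that of C7-S5, 0.27. C7-S5 has covered 25% of the way to its product bond order at the transition state, and O4-C2 has covered 19% of the way to its product bond order. This is an early transition state. Among the bonds already present, the same structure has C7-N3 with a bond order of 2.03 at the transition state, S5-C2 with a bond order of 1.68 and N3-O4 with a bond order of 1.47.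

Which partner hands charge to the other? Partner B has given up 0.06 e of charge at the transition state, and partner A has taken up 0.06 e of charge at the transition state.

Next come the energies. What follows is electronic energy at ωB97X-D/def2-SVP on geometries from B3LYP-D3(BJ)/def2-SVP in the gas phase, with each barrier counted from the separated molecules, wherever nothing else is named. What does it cost to bend each partner into shape, and what comes back from their contact? The 14.0 kcal/mol of electronic energy to distort partner A, the 2.2 kcal/mol of electronic energy to distort partner B and the electronic interaction energy of -13.6 kcal/mol between them add up to the barrier of 2.6 kcal/mol in electronic energy above the separated molecules at B3LYP-D3(BJ)/def2-SVP in the gas phase.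

How high is the barrier on the other methods? Level after level on the same structures (the saddle point and the minima on both sides, from B3LYP-D3(BJ)/def2-SVP), the barrier in electronic energy above the separated molecules in the gas phase reads 2.6 kcal/mol at B3LYP-D3(BJ)/def2-SVP, 4.3 kcal/mol at B3LYP-D3(BJ)/def2-TZVP, 8.2 kcal/mol at M06-2X/def2-TZVP, 2.8 kcal/mol at PBE0-D3(BJ)/def2-SVP and 6.4 kcal/mol at ωB97X-D/def2-SVP.

Where does the step end? The ring closes with a reaction energy that comes to -45.2 kcal/mol in electronic energy between the separate, relaxed molecules of the two sides at ωB97X-D/def2-SVP//B3LYP-D3(BJ)/def2-SVP in the gas phase.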